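Student: What happens to the boron group on this five-membered ring, and how high is the barrier to it?

Tutor: Look at the left side of `C[B:5](C)[C@@H:7]1[CH:9]=[CH:4][CH:6]=[C:1]1F>>C[B:5](C)[C@:1]1(F)[CH:7]=[CH:9][CH:4]=[CH:6]1`: a dimethylboryl group, B5 with its two methyl groups, sits on the ring carbon C7, and a fluorine sits on the neighbouring ring carbon, C1. The step drawn here, read from left to right, is a [1,5]-sigmatropic shift of a boryl group around a cyclopentadiene ring.

Take the reactant atom by atom. Its ring holds five carbons, which run C7, C9, C4, C6, C1 and then close back onto C7. C7 is the one saturated ring atom. It bears a hydrogen and the boron, and its two ring neighbours are C1 and C9, so four different groups stand on it. The other four ring carbons carry two double bonds, one between C9 and C4 and one between C6 and C1. C9, C4 and C6 each bear one hydrogen, and C1 bears the fluorine. B5 has three bonds: two to methyl carbons and one to C7. No atom carries a formal charge as drawn, on either side of the arrow.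

Now the changes, all in the same step. At boron, B5-C7 breaks and B5-C1 forms. The new partner of boron is the ring carbon that holds the fluorine. In the ring, C7-C9 rises to a double bond, and C6-C4 rises to a double bond. C1-C6 drops to a single bond, and C4-C9 drops to a single bond. The ring itself stays whole, with five carbons, and the two methyl groups stay on boron.

In the product, C1 is the saturated ring atom and bears both the fluorine and the boron, while C7, with its hydrogen, is now one end of a ring double bond.

Both barriers count from the reactant at its lowest located minimum, at B3LYP-D3(BJ)/def2-SVP, with geometries and harmonic frequencies of that level, as an ideal gas at 298.15 K and 1 atm; in this class one molecule passes through the saddle point. From electronic to Gibbs free energy a barrier adds three changes: zero-point energy, thermal enthalpy, and entropy times minus the temperature. 11.6 kcal/mol in electronic energy, 12.6 kcal/mol in free energy: a correction of +1.0 kcal/mol. One molecule keeps its translation and nearly all its rotation: the entropy term alone comes to +1.8 kcal/mol. In the 46 reactions counted for this class the median correction is +0.8 kcal/mol, four in five from +0.3 kcal/mol to +1.2 kcal/mol; here it lies inside that range. Among these reactions a correction of +0.8 kcal/mol brought the electronic barrier to the one in free energy, within a margin of 0.5 kcal/mol, in at least four cases in five. Here: 12.4 kcal/mol by the sum, 12.6 kcal/mol by the calculation: 0.2 kcal/mol apart, inside the margin.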